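`C[N+:5](=[CH2:7])[N-:1]C(=O)C(F)(F)F.Fc1ccc([C:3]#[CH:8])cc1>>C[N:5]1[CH2:7][CH:8]=[C:3](c2ccc(F)cc2)[N:1]1C(=O)C(F)(F)F`

`C[N+:5](=[CH2:7])[N-:1]C(=O)C(F)(F)F.c1cncc([C:3]#[CH:8])c1>>C[N:5]1[CH2:7][CH:8]=[C:3](c2cccnc2)[N:1]1C(=O)C(F)(F)F`

Read from left to right, both reactions drawn here are of one class: each is a 1,3-dipolar cycloaddition of an azomethine imine to an alkyne.

One change separates the two drawings: the group on C3, a 4-fluorophenyl ring in the 4-fluorophenyl member and a 3-pyridyl ring in the 3-pyridyl member. Note to self: that group sits directly on C3, and C3 is an atom that gains a bond in this step. In the 4-fluorophenyl member, the fluorine stands on the ring carbon opposite the one attached to C3. In the 3-pyridyl member, the ring nitrogen is two ring bonds away from the attached carbon.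

The azomethine imine is the same molecule in both reactions. N5 carries the formal plus charge, a methyl group and a double bond to the methylene carbon C7. N5 is singly bonded to N1, which carries the formal minus charge and a trifluoroacetyl group. The partner in each reaction is a terminal alkyne: C3 bears the ring, and C8 bears a hydrogen.

Two bonds form, C7-C8 and N1-C3, and nothing breaks as drawn. C7-N5 drops to a single bond. C8-C3, a triple bond in the alkyne, is a double bond in the product.

Each product holds a five-membered ring. Going round it: N1, N5, C7, C8, C3. Both ring nitrogens are neutral as drawn, N5 with its methyl group and N1 with its trifluoroacetyl group, and C7 is still a methylene carbon.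

Gaps of 1.0 kcal/mol or less are left uncalled; the geometries come from B3LYP-D3(BJ)/def2-SVP for both levels; a barrier means, for both members, the height above the separated molecules; electronic energy and the gas phase apply to every barrier here.

At B3LYP-D3(BJ)/def2-SVP one finds a barrier of 4.5 kcal/mol for the 4-fluorophenyl member and of 2.2 kcal/mol for the 3-pyridyl member, a gap of 2.3 kcal/mol with the 3-pyridyl member as the lower.

The 4-fluorophenyl member comes to a barrier of 8.9 kcal/mol at B3LYP-D3(BJ)/def2-TZVP, the 3-pyridyl member to one of 7.2 kcal/mol; the gap is 1.7 kcal/mol, and the lower barrier is the 3-pyridyl member's.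

The barriers move by +4.4 kcal/mol for the 4-fluorophenyl member and by +5.0 kcal/mol for the 3-pyridyl member between B3LYP-D3(BJ)/def2-SVP and B3LYP-D3(BJ)/def2-TZVP; with its sign, as the 3-pyridyl member's barrier less the 4-fluorophenyl member's, the gap reads -2.3 kcal/mol and then -1.7 kcal/mol: a move of 0.6 kcal/mol.

With 99 pairs of 121 reactions of this class counted, a gap moves by 0.2 kcal/mol in the median where a barrier moves by 3.6 kcal/mol (sizes alone), and by 0.7 kcal/mol or less in eight pairs of ten; 71 of the pairs have a gap that is called at B3LYP-D3(BJ)/def2-SVP: at B3LYP-D3(BJ)/def2-TZVP the order is kept in 65 of these, turned round in 1 and too close to call in 5; this pair is among those counted.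

For a further pair of this class, take the gap at B3LYP-D3(BJ)/def2-SVP as the estimate of the gap at B3LYP-D3(BJ)/def2-TZVP, usually to within 0.7 kcal/mol; a barrier by itself moves by 3.6 kcal/mol in the median, at least twice as far as a gap (0.2 kcal/mol); the 0.7 kcal/mol comes from the spread of the gaps' moves and says nothing of the error of either level.

For this pair the gap's move is 0.6 kcal/mol: within the 0.7 kcal/mol that covers eight cases of ten; the pair's order holds: the 3-pyridyl member has the lower barrier at B3LYP-D3(BJ)/def2-SVP and at B3LYP-D3(BJ)/def2-TZVP.

How often such an estimate holds was counted on some computed cases of the class; for further cases it may hold less often.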